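Question: for the cycloaddition `C=CC[N+:8](=[CH2:9])[O-:5].CO/[CH:3]=[CH:6]/C>>C=CC[N:8]1[CH2:9][C@H:3](OC)[C@@H:6](C)[O:5]1`, follow the changing bonds along the computed path and state where the transition state lies and how high the barrier is.

Start with the groups on the reacting atoms. In `C=CC[N+:8](=[CH2:9])[O-:5]` the nitrogen N8 carries a formal positive charge and an allyl group; it is drawn with a double bond to the unsubstituted methylene carbon C9 and a single bond to O5, which carries the formal negative charge. In `CO/[CH:3]=[CH:6]/C` the double bond C3-C6 has a methoxy group on C3 and a methyl group on C6, on opposite sides of the double bond. The allyl double bond of the nitrogen partner appears unchanged in the product and takes no part.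

The product `C=CC[N:8]1[CH2:9][C@H:3](OC)[C@@H:6](C)[O:5]1` is a five-membered ring of O5, N8, C9, C3 and C6. Two bonds form: C9-C3 is a new bond between the methylene carbon and the methoxy-bearing carbon, and O5-C6 is a new bond between the oxygen and the methyl-bearing carbon. C9-N8 drops to a single bond, and C3-C6 drops to a single bond. At the transition state the reacting atoms form a ring of five atoms, and its shape is exo. Endo and exo go by the alkene's methyl group here, and not by its ether group.

Three things are open. Do the bonds change in one stage or in several? Where on the path does the transition state lie? How high is the barrier?

Two conventions come in here. On the bond measures, by bond order is meant the Wiberg bond order in the IAO basis, by charge the IAO charge. On the energies, what follows is electronic energy at B3LYP-D3(BJ)/def2-SVP in the gas phase wherever nothing else is named, with each barrier counted from the complex of the two partners.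

As to the shape of the path, along the path the bonds change in one stage.

Now walk the path from the reactant end, and look at the two gaps across which the ring has to close, from C9 to C3 and from O5 to C6. On the way up, 26% into the stretch of the path in which the bonds change, the electronic energy at B3LYP-D3(BJ)/def2-SVP in the gas phase stands at 11.3 kcal/mol above the complex of the two partners; C9-C3 is 2.42 Å long (bond order 0.15), O5-C6 is 2.33 Å long (0.14).

Where is the top? In the calculation, the transition state lies at 47% of the stretch of the path in which the bonds change, and judged by how far the bond changes have come, the transition state is early.

The next place to look at the same two contacts is just past the top. There, 51% into the stretch of the path in which the bonds change, the electronic energy at B3LYP-D3(BJ)/def2-SVP in the gas phase stands at 15.4 kcal/mol above the complex of the two partners; C9-C3 is 2.11 Å long (bond order 0.46), O5-C6 is 2.10 Å long (0.38).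

At which place does each new bond reach its midpoint? For the carbon-carbon contact, C9-C3 is half changed at 52% of the stretch of the path in which the bonds change; for the oxygen-carbon contact, O5-C6 is half changed at 58% of that stretch.

What remains is the height of the climb. The path itself has a barrier in electronic energy above the complex of the two partners at B3LYP-D3(BJ)/def2-SVP in the gas phase that comes to 15.6 kcal/mol. A single-point energy on the same geometries yields a barrier in electronic energy above the complex of the two partners at ωB97M-V/def2-TZVP//B3LYP-D3(BJ)/def2-SVP in the gas phase that comes to 19.1 kcal/mol.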